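A: The forecaster thought first of a methyl group that would hop from nitrogen to the neighbouring oxygen. To the forecaster the reactant was a charge-separated species and the product a neutral one.

B: Let us put the structures down ourselves. The reactant is `C=C[N+:3](O)([O-:1])[CH3:2]` and the product is `C=C[N:3](O)[O:1][CH3:2]`. N3 carries a formal positive charge and O1 a formal negative one in the reactant, and neither carries a formal charge in the product. C2-N3 breaks and C2-O1 forms. What shape would the saddle point have?

A: C2, N3 and O1 are the reacting atoms, so they make a ring of three. The forecaster pictured the methyl carbon bridging nitrogen and oxygen, partly bonded to both. It reasoned that such bridging arrangements should be close to symmetric, and it expected both partial bonds to be stretched by like amounts. It guessed that the bond to nitrogen would be the slightly shorter of the two.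

B: And the position of the saddle point between the two sides?

A: The forecaster thought that a more stable product would pull the saddle point a little toward the reactant. It judged that the near symmetry of the bridge should outweigh that pull, and its guess was a central transition state.

B: What did it argue on the height?

A: The forecaster argued that the migrating carbon would have only one orbital for bridging. It reasoned that three-centre bonding over a short nitrogen-oxygen bond should be costly, and that the oxygen lone pair would be poorly aligned with the breaking bond. It thought that the vinyl and hydroxyl groups on nitrogen could help only slightly. It expected a high barrier.

B: Now the calculation, geometry first.

A: The saddle point shows C2-O1 at 1.93 Å and C2-N3 at 1.85 Å at the transition state.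

B: How much bonding is there in each contact?

A: A word on terms: by bond order is meant the Wiberg bond order in the IAO basis, by charge the IAO charge, at B3LYP-D3(BJ)/def2-SVP on the data set's geometries. The calculation gives C2-O1 with a bond order of 0.38 at the transition state and C2-N3 with a bond order of 0.46. On how far each has changed: C2-O1 has made 35% of its change in bond order, and C2-N3 has made 52% of its change in bond order. On the pair: the two forming and breaking bonds have made 44% of their change in bond order on average. The calculation also gives a synchronicity of 0.81 at the transition state.

B: And the charges on the three ring atoms?

A: The calculation puts 0.23 e on N3 at the transition state, -0.14 e on C2 and -0.55 e on O1.

B: Then the energies. What is the convention?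

A: For everything that comes now, the level is B3LYP-D3/TZVP in the gas phase and the energies are given in electronic energy, unless something else is named; a barrier is counted from the reactant as the data set optimised it on its own. Bond orders and charges are ours, at B3LYP-D3(BJ)/def2-SVP on the geometries of the RGD1 data set; the energies are that set's own, at B3LYP-D3/TZVP; the set assigned the saddle point to this reaction with a trained classifier, and it reports no path followed from it at a DFT level.

B: How high is the climb?

A: The calculation gives a 62.7 kcal/mol barrier in electronic energy at B3LYP-D3/TZVP in the gas phase (above the reactant as the data set optimised it on its own).

B: And the balance between the two sides?

A: The calculation gives a reaction energy in electronic energy at B3LYP-D3/TZVP in the gas phase (between the molecules of the two sides, each as the data set optimised it on its own) that comes to -5.0 kcal/mol. For the way back it gives a 67.7 kcal/mol reverse barrier in electronic energy at B3LYP-D3/TZVP in the gas phase (above the product as the data set optimised it on its own).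

B: Take the verdicts item by item. The forming bond?

A: On C2-O1: the blind forecast of 2.05 Å for C2-O1 at the transition state is 0.12 Å longer than the calculated value and counts as a hit.

B: The breaking bond?

A: On C2-N3: the forecast of 2.00 Å for C2-N3 is 0.15 Å longer than the calculated value and counts as a hit.

B: The position of the saddle point?

A: On the position: the blind forecast that the transition state would be central holds: the transition state is central.

B: And the height?

A: On the barrier: the blind forecast of 45.0 kcal/mol for the barrier in electronic energy at B3LYP-D3/TZVP in the gas phase (above the reactant as the data set optimised it on its own) lies 17.7 kcal/mol under the calculated value.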